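The trimethylsilyl member: `CC(C)/[CH:8]=[S+:5]/[O-:1].C[Si](C)(C)[C:7]#[CH:9]>>CC(C)[C@H:8]1[S:5][O:1][CH:9]=[C:7]1[Si](C)(C)C`. The pentafluorophenyl member: `CC(C)/[CH:8]=[S+:5]/[O-:1].Fc1c(F)c(F)c([C:7]#[CH:9])c(F)c1F>>CC(C)[C@H:8]1[S:5][O:1][CH:9]=[C:7]1c1c(F)c(F)c(F)c(F)c1F`. Each of the two reactions drawn here, read from left to right, is a 1,3-dipolar cycloaddition of a sulfine (a thiocarbonyl oxide) to an alkyne.

One swap between the two drawings: the group on C7 is trimethylsilyl in the trimethylsilyl member and pentafluorophenyl in the pentafluorophenyl member. The sulfine, `CC(C)/[CH:8]=[S+:5]/[O-:1]`, is the same molecule in both. Its C8 carries a hydrogen and an isopropyl group and is double-bonded to S5. S5 has the positive formal charge and is bonded to O1, which has the negative one. Each alkyne has the triple bond C7-C9, with a hydrogen on C9. Trimethylsilyl is attached to C7 through silicon, which holds three methyl groups. Pentafluorophenyl is attached to C7 through a carbon of a six-membered ring, and the other five ring carbons each hold a fluorine. The changed group therefore stands directly on an atom that takes part in a forming bond.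

For both members, C8-C7 forms and O1-C9 forms. C8-S5 drops to a single bond, and C7-C9 is a double bond in the product. Nothing is drawn as breaking. Each product is a neutral ring of five atoms, running C8, S5, O1, C9, C7, with the C7-C9 double bond inside it. C8 is a stereocentre drawn with one configuration and keeps its hydrogen and isopropyl group. C9 keeps its hydrogen, and C7 keeps the changed group.

No lower barrier is named where the two lie within 1.0 kcal/mol; the energies in both media rest on the geometries optimised in the gas phase; a barrier means, for both members, the height above the separated molecules; every barrier below is an electronic energy at B3LYP-D3(BJ)/def2-SVP. In the gas phase the barrier is 9.6 kcal/mol for the trimethylsilyl member and 7.5 kcal/mol for the pentafluorophenyl member, a gap of 2.1 kcal/mol with the pentafluorophenyl member as the lower. The barriers in a conductor-like polarizable continuum model of acetonitrile are 12.8 kcal/mol for the trimethylsilyl member and 10.7 kcal/mol for the pentafluorophenyl member: the pentafluorophenyl member has the lower one, by 2.1 kcal/mol. The change from the gas phase to the conductor-like model of acetonitrile moves the trimethylsilyl member's barrier by +3.2 kcal/mol and the pentafluorophenyl member's by +3.2 kcal/mol: taken as the pentafluorophenyl member's barrier less the trimethylsilyl member's, the gap is -2.1 kcal/mol before the change and after, no move to the tenth. With 562 pairs of 457 reactions of this class counted, the same change of medium moves a barrier by 3.0 kcal/mol in the median and a pair's gap by 0.4 kcal/mol, sizes without sign; eight of ten gaps move by 1.0 kcal/mol or less; of the 276 pairs whose gap is called in the gas phase, the order is kept in the conductor-like model of acetonitrile by 221, turned round by 1 and too close to call for 54; this pair is one of those counted. If a further pair of this class is in question, the gap in the gas phase stands for the gap in the conductor-like model of acetonitrile, give or take 1.0 kcal/mol in eight cases of ten; against a gap's 0.4 kcal/mol, a barrier's own median move is 3.0 kcal/mol: twice as much or more; these numbers leave aside how near the continuum model comes to the truth. Here the gap moves by 0.0 kcal/mol and so lies within the 1.0 kcal/mol that eight of ten keep; and the order stands: the lower barrier is the pentafluorophenyl member's in the gas phase and in the conductor-like model of acetonitrile.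

How often such an estimate holds was counted on some computed cases of the class; for further cases it may hold less often.

Oxidised sulfur needs a larger basis than def2-SVP. Outside that comparison, on the same geometries, the more reliable ωB97M-V/def2-TZVP gives gas-phase barriers of 20.6 kcal/mol for the trimethylsilyl member and 19.7 kcal/mol for the pentafluorophenyl member. By those values the two barriers are too close to rank. In acetonitrile, by the same solvent shifts as above, they become 23.8 kcal/mol for the trimethylsilyl member and 22.9 kcal/mol for the pentafluorophenyl member, so there the two barriers are too close to rank.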